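Which end of the alkyne meets which end of the azide when these two molecules close a ring?

Start with what you can see in the drawing. The azide `N#CC[N:5]=[N+:4]=[N-:3]` is a chain of three nitrogens: N5, N4 and N3. N5 carries the cyanomethyl group, a methylene joined to a cyano group, and N3 is the bare terminal nitrogen. The alkyne `[CH:8]#[C:7]COC` has its triple bond between C7 and C8. C7 carries the methoxymethyl group, and C8 carries only a hydrogen. So each partner has one substituted end and one bare end.

Now the fork. The same atoms react on both paths, and only the pairing differs. On the substituted carbon at substituted nitrogen path, N5-C7 forms and N3-C8 forms, giving `COC[c:7]1[cH:8][n:3][n:4][n:5]1CC#N`. On the substituted carbon at terminal nitrogen path, N5-C8 forms and N3-C7 forms, giving `COC[c:7]1[cH:8][n:5](CC#N)[n:4][n:3]1`. Each product is a five-membered ring of three nitrogens and two carbons. In the first product N5 and C7 are bonded to each other, and in the second C8 lies between them.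

From the structures alone, one would expect two effects to pull against each other. The forecaster reasoned that C8 should give electrons most readily and that N3 should accept them most readily. It reasoned that a pairing of N3 with C8 would therefore be slightly preferred. The forecaster thought that the same pairing would bring the methoxymethyl group near the cyanomethyl group, while the rival path would keep the two apart. The forecaster judged that both effects would be small and opposed, so that the two barriers would come out about the same. The forecaster expected that the gap between them would be too small to call a winner.

In what comes next, the level is ωB97M-V/def2-TZVP//B3LYP-D3(BJ)/def2-SVP in the gas phase and the energies are given in electronic energy, unless something else is named; a barrier is counted from the separated molecules. The blind forecast that the two barriers would come out about the same does not hold: the barrier in electronic energy above the separated molecules at ωB97M-V/def2-TZVP//B3LYP-D3(BJ)/def2-SVP in the gas phase on the substituted carbon at substituted nitrogen path, 15.4 kcal/mol, is lower than that on the substituted carbon at terminal nitrogen path, 17.8 kcal/mol. As to the size of the gap, the blind forecast of 0.6 kcal/mol for the gap between the two barriers in electronic energy above the separated molecules at ωB97M-V/def2-TZVP//B3LYP-D3(BJ)/def2-SVP in the gas phase came out 1.8 kcal/mol too small.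

The substituted carbon at substituted nitrogen path is favoured over the substituted carbon at terminal nitrogen path, of the paths computed. Put as one gap, the barrier in electronic energy above the separated molecules at ωB97M-V/def2-TZVP//B3LYP-D3(BJ)/def2-SVP in the gas phase of the substituted carbon at terminal nitrogen path lies 2.4 kcal/mol above that of the substituted carbon at substituted nitrogen path.

Now go to the transition states themselves. By bond order is meant the Wiberg bond order in the IAO basis, by charge the IAO charge, at B3LYP-D3(BJ)/def2-SVP. The transition state is early in both paths. Take the new bonds of each path in turn: at the transition state of the substituted carbon at substituted nitrogen path, N3-C8 and N5-C7 are about equally far along. Turning to the other pair of bonds, N3-C7 and N5-C8 are about equally far along at the transition state of the substituted carbon at terminal nitrogen path. Set side by side, the two paths are about the same in the mean share of their change in bond order that the two forming bonds have made, the charge on N5, the charge on N3 and the synchronicity, all at the transition state.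

Next, look at the two alkyne carbons. The calculation has -0.03 e on C7 at the transition state of the substituted carbon at substituted nitrogen path and -0.22 e on C8. On the other path the same two atoms carry -0.05 e on C7 at the transition state of the substituted carbon at terminal nitrogen path and -0.19 e on C8.

Turn now to the two products: the reaction energy in electronic energy between the separate, relaxed molecules of the two sides at ωB97M-V/def2-TZVP//B3LYP-D3(BJ)/def2-SVP in the gas phase on the substituted carbon at substituted nitrogen path, -77.6 kcal/mol, is lower than that on the substituted carbon at terminal nitrogen path, -74.9 kcal/mol. One further pair of barriers comes from the method that supplied the geometries: the barrier in electronic energy above the separated molecules at B3LYP-D3(BJ)/def2-SVP in the gas phase on the substituted carbon at terminal nitrogen path, 12.0 kcal/mol, is higher than that on the substituted carbon at substituted nitrogen path, 8.4 kcal/mol.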